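`COc1ccc([C:9]#[N+:8][CH2-:3])cc1.FC[C:5]#[CH:6]>>COc1ccc([C:9]2=[N:8][CH2:3][CH:6]=[C:5]2CF)cc1`

`COc1ccc([C:9]#[N+:8][CH2-:3])cc1.FC(F)C[C:5]#[CH:6]>>COc1ccc([C:9]2=[N:8][CH2:3][CH:6]=[C:5]2CC(F)F)cc1`

Read from left to right, both reactions drawn here are of one class: each is a 1,3-dipolar cycloaddition of a nitrile ylide to an alkyne.

Same in both: the nitrile ylide. A para-methoxyphenyl group sits on C9, C9 is bonded to N8, and N8 is bonded to the methylene end C3. As drawn, N8 has the formal positive charge, C3 the formal negative one, and the link between C9 and N8 is a triple bond. Also the same is the reacting part of the partner, a terminal alkyne with C6 bearing the hydrogen and C5 bearing the side chain.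

In the fluoro member and the difluoromethyl member alike, two bonds form: C9-C5 and C3-C6. Nothing breaks as drawn. C5-C6 is triple in the alkyne and double in the product, and the link between C9 and N8 is double in the product.

Now the one change. The side chain on C5 begins with a methylene carbon in both. In the fluoro member that carbon carries a fluorine atom; in the difluoromethyl member it carries a difluoromethyl group. The changed group therefore sits on the carbon next to C5, one of the atoms that gets a new bond, and stands on no reacting atom itself.

Each product is a five-membered ring of C9, N8, C3, C6 and C5, with the aryl group on C9, a ring methylene at C3, a hydrogen on C6 and the side chain on C5.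

For either member a barrier is the height above the separated molecules; at 1.0 kcal/mol or less a gap counts as too close to call; the numbers compared are electronic energies in the gas phase; the geometries come from B3LYP-D3(BJ)/def2-SVP for both levels.

The barriers at M06-2X/def2-TZVP are 5.0 kcal/mol for the fluoro member and 7.9 kcal/mol for the difluoromethyl member; the gap is 2.9 kcal/mol, and the lower barrier is the fluoro member's.

The fluoro member's barrier stands at 4.5 kcal/mol and the difluoromethyl member's at 7.3 kcal/mol at ωB97M-V/def2-TZVP; the fluoro member's is the lower by 2.8 kcal/mol.

With the change of level the fluoro member's barrier moves by -0.5 kcal/mol and the difluoromethyl member's by -0.6 kcal/mol; the gap, the difluoromethyl member's barrier less the fluoro member's, goes from +2.9 kcal/mol to +2.8 kcal/mol: a move of 0.1 kcal/mol.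

Taking the counted pairs of the class together, 173 pairs of 185 reactions, a barrier's move has a median size of 0.4 kcal/mol, a gap's move one of 0.2 kcal/mol, and eight of ten gaps move by no more than 0.3 kcal/mol; counted over the 101 pairs whose gap is called at M06-2X/def2-TZVP: the same order at ωB97M-V/def2-TZVP in 97, the other order in none, too close to call in 4; the count holds this pair too.

If a further pair of this class is in question, the gap at M06-2X/def2-TZVP carries over to ωB97M-V/def2-TZVP as it is, within 0.3 kcal/mol in eight cases of ten; a single barrier is another matter: its median move, 0.4 kcal/mol, is at least twice the gap's, 0.2 kcal/mol; none of these numbers says how accurate either level is.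

For this pair the gap's move is 0.1 kcal/mol: within the 0.3 kcal/mol of eight in ten; the fluoro member has the lower barrier at M06-2X/def2-TZVP and at ωB97M-V/def2-TZVP alike: the order holds.

How often such an estimate holds was counted on some computed cases of the class; for further cases it may hold less often.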